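`N#Cc1cccc([C:1]#[N+:9][CH2-:7])c1.FC(F)(F)[C:3]#[N:2]`

Let us put the one change on the board: the group on C3. We draw the trifluoromethyl member as `N#Cc1cccc([C:1]#[N+:9][CH2-:7])c1.FC(F)(F)[C:3]#[N:2]>>N#Cc1cccc([C:1]2=[N:9][CH2:7][N:2]=[C:3]2C(F)(F)F)c1`. The oxazol-2-yl member keeps `[CH2-][N+]#Cc1cccc(C#N)c1` and replaces the other molecule with `N#Cc1ncco1`, where the oxazole ring takes the place of the trifluoromethyl group. Everything else in the drawing stays as it was.

Where does that group stand relative to the reacting atoms? In both molecules C1 and C7 are the two ends of a chain joined through N9, and C3 and N2 are the carbon and nitrogen of the cyano group under attack. Two bonds form in the same step, C1-C3 and C7-N2, and the product carries them in a new ring. The changed group therefore stands directly on an atom that gains a bond.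

That leaves us with some open questions. What happens to the barrier? How far have the new bonds come at the saddle point, and how evenly? What charge sits on C3? Where does the step end?

We begin with the barrier. Unless the sentence names something else, read every energy as electronic energy at ωB97M-V/def2-TZVP on geometries from B3LYP-D3(BJ)/def2-SVP in the gas phase and every barrier as measured from the separated molecules. In the calculation, going from the trifluoromethyl member to the oxazol-2-yl member raises the barrier in electronic energy above the separated molecules at ωB97M-V/def2-TZVP//B3LYP-D3(BJ)/def2-SVP in the gas phase by 4.8 kcal/mol, from -1.2 kcal/mol to 3.6 kcal/mol.

Now we look at each transition state in turn. Bond orders are Wiberg bond orders in the IAO basis and charges are IAO charges, at B3LYP-D3(BJ)/def2-SVP. For the overall position on the path, the transition state is early in both members. We take the pair of new bonds, C1-C3 and C7-N2, and ask how far they have come: the mean share of their change in bond order that the two forming bonds have made at the transition state of the trifluoromethyl member, 18%, is smaller than that at the transition state of the oxazol-2-yl member, 24%. As for how evenly C1-C3 and C7-N2 change, the synchronicity at the transition state of the oxazol-2-yl member, 0.91, is larger than that at the transition state of the trifluoromethyl member, 0.77.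

The atom that carries the group is C3, and we read its charge next: the charge on C3 at the transition state of the trifluoromethyl member, 0.03 e, is more negative than that at the transition state of the oxazol-2-yl member, 0.08 e. And the other reacting atoms? The two members are about the same in the charge on C1, the charge on C7 and the charge on N2, all at the transition state.

Where does each member end up once the ring is closed? The reaction energy in electronic energy between the separate, relaxed molecules of the two sides at ωB97M-V/def2-TZVP//B3LYP-D3(BJ)/def2-SVP in the gas phase for the oxazol-2-yl member, -68.5 kcal/mol, is higher than that for the trifluoromethyl member, -73.0 kcal/mol.

Last, the two barriers once more: the barrier in electronic energy above the separated molecules at B3LYP-D3(BJ)/def2-SVP in the gas phase for the oxazol-2-yl member, 1.2 kcal/mol, is higher than that for the trifluoromethyl member, -5.0 kcal/mol.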